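Student: If I keep one saddle point for this step and take its energy at other levels, how far does the barrier differ from level to level?

Tutor: Start with the drawing, `FC(F)(F)/[CH:1]=[CH:7]/[CH:4]=[CH2:3].O=C1C=CC(=O)[CH:2]=[C:8]1Br>>O=C1C=CC(=O)[C@H:2]2[CH2:3][CH:4]=[CH:7][C@H:1](C(F)(F)F)[C@@:8]12Br`. In the open-chain partner `[CH2:3]=[CH:4]/[CH:7]=[CH:1]/C(F)(F)F`, C1 carries the trifluoromethyl group and C3 is a methylene end. In the ring partner `O=C1C=CC(=O)[C:8](Br)=[CH:2]1`, C8 carries the bromine and C2 carries a hydrogen, and each of these two atoms is bonded to a ring carbonyl carbon. Two bonds form, C3-C2 and C1-C8. C4-C7 rises to a double bond, while C3-C4, C7-C1 and C2-C8 each drop to a single bond.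

The step drawn here, read from left to right, is a Diels-Alder reaction.

At the saddle point the reacting atoms form a ring of six atoms, and the transition state is exo. That structure and the minima on both sides were optimised at B3LYP-D3(BJ)/def2-SVP in gas phase. Every other level here is a single point on those geometries.

So there are two questions to carry along. How high is the barrier at each level, and what does each level say about the reaction energy?

Energies are given in electronic energy at B3LYP-D3(BJ)/def2-SVP in the gas phase, unless something else is named, and a barrier is counted from the separated molecules. The calculation arrives at a barrier in electronic energy above the separated molecules at B3LYP-D3(BJ)/def2-SVP in the gas phase that comes to 13.0 kcal/mol. The step as a whole comes with a reaction energy of -40.7 kcal/mol in electronic energy between the separate, relaxed molecules of the two sides at B3LYP-D3(BJ)/def2-SVP in the gas phase.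

Now take the next name on our list, B3LYP/def2-SVP. The same saddle point here has a barrier in electronic energy above the separated molecules at B3LYP/def2-SVP//B3LYP-D3(BJ)/def2-SVP in the gas phase that comes to 27.3 kcal/mol. Put against the starting level, going from B3LYP-D3(BJ)/def2-SVP to B3LYP/def2-SVP//B3LYP-D3(BJ)/def2-SVP, in electronic energy in the gas phase, raises the barrier, counted from the separated molecules, by 14.3 kcal/mol. For the whole step, this single point yields a reaction energy of -26.6 kcal/mol in electronic energy between the separate, relaxed molecules of the two sides at B3LYP/def2-SVP//B3LYP-D3(BJ)/def2-SVP in the gas phase.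

Then we change functional and keep the basis set, which brings us to ωB97X-D/def2-SVP. Here the step has a barrier in electronic energy above the separated molecules at ωB97X-D/def2-SVP//B3LYP-D3(BJ)/def2-SVP in the gas phase that comes to 17.1 kcal/mol. Against the starting level, going from B3LYP-D3(BJ)/def2-SVP to ωB97X-D/def2-SVP//B3LYP-D3(BJ)/def2-SVP, in electronic energy in the gas phase, raises the barrier, counted from the separated molecules, by 4.2 kcal/mol. The two sides of the step stand at a reaction energy of -47.8 kcal/mol in electronic energy between the separate, relaxed molecules of the two sides at ωB97X-D/def2-SVP//B3LYP-D3(BJ)/def2-SVP in the gas phase.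

The last level keeps that functional and changes the basis set. What is the barrier now? The answer is a barrier in electronic energy above the separated molecules at ωB97X-D/def2-TZVP//B3LYP-D3(BJ)/def2-SVP in the gas phase that comes to 22.4 kcal/mol. The step overall comes with a reaction energy of -37.4 kcal/mol in electronic energy between the separate, relaxed molecules of the two sides at ωB97X-D/def2-TZVP//B3LYP-D3(BJ)/def2-SVP in the gas phase. Against the starting level, going from B3LYP-D3(BJ)/def2-SVP to ωB97X-D/def2-TZVP//B3LYP-D3(BJ)/def2-SVP, in electronic energy in the gas phase, raises the barrier, counted from the separated molecules, by 9.4 kcal/mol.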